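Start with the ring of atoms in which the bonds change, and ask what the drawing alone can show of it: `C/[N+:7]([O-:8])=[CH:1]/C#N.CC/[CH:9]=[N:3]/C>>CC[C@H:9]1[C@@H:1](C#N)[N:7](C)[O:8][N:3]1C`. At the saddle point of this step, C1, N7, O8, N3 and C9 form a ring of five atoms. As drawn, from left to right, this step is a 1,3-dipolar cycloaddition of a nitrone to an imine. This way round is one of two ways in which these two partners could add; calculation alone does not settle which way such partners take in an experiment.

What can be read off the structures? In the nitrone, N7 carries a methyl group and the formal positive charge, O8 the formal negative charge, and C1 a cyano group. In the imine, C9 carries an ethyl group and N3 a methyl group. The drawing demands two new bonds: C1-C9 forms and O8-N3 forms. C1-N7 drops to a single bond, and C9-N3 drops to a single bond. The saddle point is exo.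

The drawing holds no energy, though, and a sceptic asks next where the structures of the calculation come from. The saddle point and the minima on both sides were optimised at B3LYP-D3(BJ)/def2-SVP; every other level named below is a single point on those geometries. Two questions stay open. How high is this barrier, and how much does its number differ from level to level?

Any energy needs its terms stated: the level is B3LYP-D3(BJ)/def2-SVP in the gas phase, the energies are given in electronic energy and a barrier is counted from the separated molecules, unless something else is named. What has to be climbed at the geometry's own level? The calculation gives a 27.2 kcal/mol barrier above the separated molecules, in electronic energy at B3LYP-D3(BJ)/def2-SVP in the gas phase. And what separates the two sides of the step? Between them lies a reaction energy of 6.2 kcal/mol between the separate, relaxed molecules of the two sides, in electronic energy at B3LYP-D3(BJ)/def2-SVP in the gas phase.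

Now the same structures at a different level, with the same question each time: what does the number become? One single point carries a 34.4 kcal/mol barrier above the separated molecules, in electronic energy at B3LYP/6-31G(d)//B3LYP-D3(BJ)/def2-SVP in the gas phase. For the two sides of the step, the same single point holds a reaction energy of 12.6 kcal/mol between the separate, relaxed molecules of the two sides, in electronic energy at B3LYP/6-31G(d)//B3LYP-D3(BJ)/def2-SVP in the gas phase. What is the shift in the barrier against the geometry's own level? Going from B3LYP-D3(BJ)/def2-SVP to B3LYP/6-31G(d)//B3LYP-D3(BJ)/def2-SVP, in electronic energy in the gas phase, raises the barrier, counted from the separated molecules, by 7.2 kcal/mol.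

One level remains to be asked. The second single point carries a 25.9 kcal/mol barrier above the separated molecules, in electronic energy at B3LYP-D3(BJ)/6-31G(d)//B3LYP-D3(BJ)/def2-SVP in the gas phase. For the two sides of the step, it holds a reaction energy of 3.8 kcal/mol between the separate, relaxed molecules of the two sides, in electronic energy at B3LYP-D3(BJ)/6-31G(d)//B3LYP-D3(BJ)/def2-SVP in the gas phase. And the shift in the barrier here? Going from B3LYP-D3(BJ)/def2-SVP to B3LYP-D3(BJ)/6-31G(d)//B3LYP-D3(BJ)/def2-SVP, in electronic energy in the gas phase, lowers the barrier, counted from the separated molecules, by 1.3 kcal/mol.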